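`N#CC[C@@H:2]1[CH:7]=[CH:3][CH2:1][S@:5](=O)[O:4]1`

Start with the drawing. C2 carries a cyanomethyl group and is bonded to O4 and to C7. C1 is a methylene end sitting between C3 and S5. S5 holds one exocyclic oxygen and is bonded to ring oxygen O4, and C3 and C7 share the ring's double bond. The ring holds six atoms: C2, C7, C3, C1, S5 and O4.

The step as drawn: `N#CC[C@@H:2]1[CH:7]=[CH:3][CH2:1][S@:5](=O)[O:4]1>>N#CC/[CH:2]=[CH:7]/[CH:3]=[CH2:1].O=[S:5]=[O:4]`

The step drawn here, read from left to right, is a retro-hetero-Diels-Alder loss of sulfur dioxide from a sultine to a diene.

Reading the two sides against each other, C1-S5 and C2-O4 break. C3-C7 drops to a single bond, C1-C3 and C7-C2 each rise to a double bond, and O4-S5 gains double-bond character.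

The forecaster reasoned that both breaking bonds to heteroatoms would stretch easily. It thought the carbon-oxygen bond in the ring would be weak. The forecaster assumed that the cyanomethyl group would act mostly as an alkyl substituent. It concluded that the barrier should stay under that of the matching extrusion from a sulfolene. For the overall balance, the forecaster reasoned that two single bonds would be lost. It thought a weak pi bond and some conjugation would come back, along with a very stable sulfur dioxide. It expected the electronic balance to end slightly uphill.

Now the calculation. What follows is electronic energy at ωB97M-V/def2-TZVP on geometries from B3LYP-D3(BJ)/def2-SVP in the gas phase wherever nothing else is named, with each barrier counted from the reactant at its lowest located minimum.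

How high is the climb from the reactant? The calculation gives a barrier of 26.0 kcal/mol in electronic energy above the reactant at its lowest located minimum at ωB97M-V/def2-TZVP//B3LYP-D3(BJ)/def2-SVP in the gas phase. The blind forecast of 24.0 kcal/mol for the barrier in electronic energy above the reactant at its lowest located minimum at ωB97M-V/def2-TZVP//B3LYP-D3(BJ)/def2-SVP in the gas phase lies 2.0 kcal/mol under the calculated value and counts as a hit.

What does each kind of energy do to that number? Next on the ladder comes a barrier of 24.1 kcal/mol in electronic energy with zero-point energy above the reactant at its lowest located minimum at ωB97M-V/def2-TZVP//B3LYP-D3(BJ)/def2-SVP in the gas phase. Then there is a barrier of 24.4 kcal/mol in enthalpy above the reactant at its lowest located minimum at ωB97M-V/def2-TZVP//B3LYP-D3(BJ)/def2-SVP in the gas phase. The step after that brings a barrier of 23.3 kcal/mol in free energy (harmonic, 1 atm) above the reactant at its lowest located minimum at ωB97M-V/def2-TZVP//B3LYP-D3(BJ)/def2-SVP in the gas phase. Treating the low modes differently gives a barrier of 23.7 kcal/mol in free energy (low modes after Grimme, 1 atm) above the reactant at its lowest located minimum at ωB97M-V/def2-TZVP//B3LYP-D3(BJ)/def2-SVP in the gas phase.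

The standard state of a dissolved species is the reference concentration, fixed by convention, at which its free energy is quoted. Changing that reference gives a barrier of 23.3 kcal/mol in free energy (harmonic, 1 M) above the reactant at its lowest located minimum at ωB97M-V/def2-TZVP//B3LYP-D3(BJ)/def2-SVP in the gas phase. The low-mode version is a barrier of 23.7 kcal/mol in free energy (low modes after Grimme, 1 M) above the reactant at its lowest located minimum at ωB97M-V/def2-TZVP//B3LYP-D3(BJ)/def2-SVP in the gas phase.

Now the level of theory. With the saddle point and the minima on both sides kept as optimised at B3LYP-D3(BJ)/def2-SVP, the barrier in electronic energy above the reactant at its lowest located minimum in the gas phase comes to 22.1 kcal/mol at B3LYP-D3(BJ)/def2-SVP, 16.8 kcal/mol at B3LYP-D3(BJ)/def2-TZVP, 30.3 kcal/mol at M06-2X/6-31G(d), 29.6 kcal/mol at ωB97X-D/def2-SVP and 26.0 kcal/mol at ωB97M-V/def2-TZVP. Counted from the geometry's own method, in electronic energy in the gas phase, the change from B3LYP-D3(BJ)/def2-SVP to B3LYP-D3(BJ)/def2-TZVP//B3LYP-D3(BJ)/def2-SVP lowers the barrier, counted from the reactant at its lowest located minimum, by 5.3 kcal/mol. Next, in electronic energy in the gas phase, the change from B3LYP-D3(BJ)/def2-SVP to M06-2X/6-31G(d)//B3LYP-D3(BJ)/def2-SVP raises the barrier, counted from the reactant at its lowest located minimum, by 8.2 kcal/mol. Then, in electronic energy in the gas phase, the change from B3LYP-D3(BJ)/def2-SVP to ωB97X-D/def2-SVP//B3LYP-D3(BJ)/def2-SVP raises the barrier, counted from the reactant at its lowest located minimum, by 7.5 kcal/mol.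

Continuum models come last, and going from the gas phase to a conductor-like polarizable continuum model of acetonitrile at B3LYP-D3(BJ)/def2-SVP, in electronic energy, lowers the barrier, counted from the reactant at its lowest located minimum, by 1.1 kcal/mol. The second model for that solvent: going from the gas phase to the SMD (solvation model based on density) continuum model of acetonitrile at B3LYP-D3(BJ)/def2-SVP, in electronic energy, lowers the barrier, counted from the reactant at its lowest located minimum, by 1.3 kcal/mol. For the other solvent, going from the gas phase to a conductor-like polarizable continuum model of toluene at B3LYP-D3(BJ)/def2-SVP, in electronic energy, moves the barrier, counted from the reactant at its lowest located minimum, by 0.6 kcal/mol, which counts as about the same. Its second model agrees in form: going from the gas phase to the SMD (solvation model based on density) continuum model of toluene at B3LYP-D3(BJ)/def2-SVP, in electronic energy, moves the barrier, counted from the reactant at its lowest located minimum, by 0.6 kcal/mol, which counts as about the same.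

Where does the step lead? The geometry's own method has a reaction energy of 10.5 kcal/mol in electronic energy between the minima at the two ends of the path at B3LYP-D3(BJ)/def2-SVP in the gas phase. The path has a reaction energy of 7.8 kcal/mol in electronic energy between the minima at the two ends of the path at ωB97M-V/def2-TZVP//B3LYP-D3(BJ)/def2-SVP in the gas phase. The separated products have a reaction energy of 9.5 kcal/mol in electronic energy between the separate, relaxed molecules of the two sides at ωB97M-V/def2-TZVP//B3LYP-D3(BJ)/def2-SVP in the gas phase. The blind forecast of 2.0 kcal/mol for the reaction energy in electronic energy between the separate, relaxed molecules of the two sides at ωB97M-V/def2-TZVP//B3LYP-D3(BJ)/def2-SVP in the gas phase lies 7.5 kcal/mol under the calculated value.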